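In `COC(=O)[c:4]1c(=O)o[cH:9][cH:8][cH:7]1.N#CC[CH:1]=[CH2:6]>>COC(=O)[C@:4]12C(=O)O[C@H:9]([CH:8]=[CH:7]1)[CH2:6][C@@H:1]2CC#N`, no bond has to be broken outright, and two have to be made: C4-C1 and C9-C6.

As drawn, from left to right, this step is a Diels-Alder reaction of a 2-pyrone with an alkene.

The left side holds two separate molecules. The pyrone is a six-membered lactone ring, and its methyl ester group stands on C4, right beside the lactone carbonyl carbon. Its other reacting atom, C9, is a ring carbon with one hydrogen, and the ring oxygen is attached to it. The alkene is allyl cyanide: C6 is the methylene end of its double bond, and C1 is the inner alkene carbon, which carries the cyanomethyl group.

What goes is double-bond character. C1-C6 drops to a single bond. In the pyrone, C4-C7 and C8-C9 each drop to a single bond, and C7-C8, drawn single on the left, rises to a double bond.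

The right side holds one molecule, a bicyclic lactone. C4 and C9 are its bridgeheads, and three bridges of two atoms each run between them: the lactone carbonyl carbon with the ring oxygen, C7 and C8 with their double bond, and C1 and C6. The ester group and the cyanomethyl group stand on neighbouring carbons, C4 and C1, and the methylene C6 lies next to the oxygen-bearing C9. As drawn, C4, C9 and C1 are stereocentres, and C4 carries no hydrogen.

In this class two molecules become one; a single level serves throughout, B3LYP-D3(BJ)/def2-SVP in the gas phase, for geometries and harmonic frequencies too; both reaction energies are taken between the separate, relaxed molecules of the two sides, the reactant side's energy being taken off the product side's. In electronic energy the reaction energy is -27.2 kcal/mol, with zero-point energy -22.6 kcal/mol: this step's correction comes to +4.6 kcal/mol. Every vibration keeps some energy even at absolute zero, its zero-point energy; where two molecules join, part of their translation and rotation turns into new vibrations, which add to the product side's zero-point energy. Across all classes, over 22,029 computed steps in which two molecules become one (none larger than 28 non-hydrogen atoms), the median correction is +4.5 kcal/mol, four in five from +3.4 kcal/mol to +5.6 kcal/mol; for a similar step of a class not counted here: add 4.5 kcal/mol to its electronic reaction energy; margin 1.1 kcal/mol. That margin comes from the classes counted, most of them cycloadditions, and holds less often outside them. +4.5 kcal/mol is the median correction of 317 counted steps of this one class; four in five of them lie from +4.1 kcal/mol to +4.9 kcal/mol; this step's own correction lies inside that range. On a further step of the class the estimate of the reaction energy with zero-point energy is its electronic reaction energy plus 4.5 kcal/mol, give or take 0.4 kcal/mol (how far that range reaches from its median); the two margins come from how far the corrections scatter; the error of the level itself is in neither. For this step the count of molecules alone leads to -22.7 kcal/mol, the calculation to -22.6 kcal/mol: a gap of 0.1 kcal/mol, inside the count's margin of 1.1 kcal/mol. By the class's median, -27.2 kcal/mol plus 4.5 kcal/mol, the estimate for this step is -22.7 kcal/mol: a gap of 0.1 kcal/mol to the computed -22.6 kcal/mol, inside the class's margin of 0.4 kcal/mol; on this step neither rule is the closer.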